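`C(c1ccc([NH:9]C2CCOCC2)[c:8]([cH:3]1)[NH:5][C:7](=[O:2])[c:1]1[cH:6]n(C(C)=O)c2c1cccc2)(=O)O`

I start with the neighbours of C7-N5. On the carbonyl side, C7 holds O2 and reaches C1 of an indole. That indole has C6 next to C1 and an acetyl group on its ring nitrogen. On the other side, N5 holds H5 and C8 of a benzene ring. C8 has C3 on one flank and, on the other, a ring carbon bearing an amine. That amine nitrogen carries H9 and an oxane ring. A carboxylic acid sits on the benzene ring beside C3. I draw it: `C(c1ccc([NH:9]C2CCOCC2)[c:8]([cH:3]1)[NH:5][C:7](=[O:2])[c:1]1[cH:6]n(C(C)=O)c2c1cccc2)(=O)O`.

The step is a rotation about the carbon-nitrogen bond in an N-aryl amide. I picture C7-N5 as an axle. O2 and C1 stay at one end, while H5 and C8 swing at the other. The source of the coordinates and energies is OrbMol v2 (a neural network potential). Before I read anything, I list what the drawing leaves open. Which group faces O2 at each end? How far does the axle turn? Does C7-N5 stretch on the way? Does C7-O2 respond? Does N5 stay flat or fold? Does H9 keep its reach toward O2? Do the indole and the benzene ring hold their angles to the amide? What does the whole trip cost?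

I take the ends first. In the first minimum C8 stands on the side of O2, and in the second minimum H5 does. The torsion angle O2-C7-N5-C8 runs from about -5° in the first minimum to -55° at the saddle point and to about 175° in the second minimum. The dihedral angle O2-C7-N5-H5 moves from about -170° through 67° in the transition state to about 5°. At the saddle point C8 and H5 straddle the carbonyl plane and lean toward O2.

Now I look at the axle and what hangs on it. In the first minimum C7-N5 is 1.36 Å, at the saddle point 1.44 Å, in the second minimum 1.37 Å. C7-O2 is 1.21 Å at the saddle, against 1.22 Å in the first minimum and 1.22 Å in the second minimum. The total of the bond angles around N5 reads about 330° at the saddle, against 358° in the first minimum and 359° in the second minimum.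

I check the amine next. The contact H9···O2 runs from 1.9 Å in the first minimum to 2.1 Å in the transition structure and to 3.4 Å in the second minimum. The potential stands in for ωB97M-V with def2-TZVPD.

The rings come after that. At the saddle point the tilt about C1-C7, counted from flat, comes to about 0°; it is about 25° in the first minimum and about 30° in the second minimum. The twist about N5-C8 (zero when flat) is about 55° in the first minimum, about 85° at the saddle point and about 65° in the second minimum.

Last, I turn to the energies. Counting starts at the starting minimum, in gas-phase electronic energy. The turn passes a saddle point 14.0 kcal/mol above the start. The path was followed from one initial conformer. The end lies 1.2 kcal/mol above the start. I also note a barrier of 12.8 kcal/mol for the way back. Only one of the two paths over the top was followed.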